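The bonds that have to be made and broken stand in the labelled reaction `c1(C)cc(/N=C/c2ccc(cc2)Br)c(c[c:2]1[O-:1])C(C)C.CNC(=O)[CH2:8][Cl:3]>>O=C([CH2:8][O:1][c:2]1cc(c(cc1C)/N=C/c1ccc(Br)cc1)C(C)C)NC.[Cl-:3]`: O1-C8 forms and C8-Cl3 breaks. The step is an SN2 attack on an alkyl halide by an aryloxide. In the substrate, O1 is the oxygen on ring carbon C2 and carries the formal negative charge. One ring neighbour of C2 bears a methyl group and the other a hydrogen. The ring carbon para to C2 bears the imine nitrogen, and the carbon next to that one bears an isopropyl group. The imine carbon carries a bromophenyl ring. In the chloroacetamide, C8 is a methylene carbon bonded to two hydrogens, to Cl3 and to the carbonyl carbon of an amide group.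

How far apart are O1, C8 and Cl3 in the transition structure, and what angle do they make? In the chloroacetamide the computation returns a C8-Cl3 distance of 1.79 Å at the path's reactant end, and in the product ether it has O1-C8 measuring 1.43 Å in the path's last minimum. Between these two pictures stands the saddle point, with O1-C8 measuring 2.00 Å and C8-Cl3 at 2.26 Å at the saddle and an angle O1-C8-Cl3 of 173° at the transition state. Here, the charges and the Wiberg bond orders are from GFN2-xTB. How much of each reacting bond is present in that structure? The transition state has an O1-C8 bond order of 0.34 in the transition structure and a C8-Cl3 bond order of 0.46. O1 is also bonded to C2, by a bond drawn single on both sides of the reaction. What does the calculation make of that bond? The saddle point has a C2-O1 bond order of 1.29. Which partner gives up charge, and which receives it? The substrate has given up charge at the transition state, and the chloroacetamide has taken up charge at the saddle point.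

How large is the barrier? From here on, energies are gas-phase free energy (1 atm, 298 K, low modes after Grimme), measured from the isolated molecules, save where noted. Behind both energies and geometries stands the neural network potential OrbMol v2. For the step as drawn the computation shows a 19.4 kcal/mol barrier. And where do the ether and the chloride stand? The step has a reaction energy of 5.3 kcal/mol, between the isolated, relaxed molecules of both sides. The barrier rests on a single initial conformer. The potential mimics ωB97M-V with def2-TZVPD. The uphill reaction energy belongs to the gas phase, where nothing solvates the small halide ion; in a polar solvent such an alkylation as a rule runs downhill.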